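Question: in the step `Clc1ccc(C(c2ccc(Cl)cc2)[S@H+:9][SiH2-:3])cc1>>Clc1ccc(C(c2ccc(Cl)cc2)[S:9][SiH3:3])cc1`, which bonds change between the two sides, and how is its reaction energy corrected between two kinds of energy?

Answer: in the reactant `[SiH2-:3][SH+:9]C(c1ccc(Cl)cc1)c1ccc(Cl)cc1`, S9 carries H9, the silicon atom Si3 and a carbon that bears two para-chlorophenyl rings. S9 has a formal positive charge, and Si3 has a formal negative charge and two hydrogens of its own. The two formal charges balance, and the molecule is neutral overall. The product `[SiH3:3][S:9]C(c1ccc(Cl)cc1)c1ccc(Cl)cc1` has a formal charge on none of its atoms, and its Si3 carries three hydrogens, the former H9 among them.

As drawn, from left to right, this step is a shift of a hydrogen from sulfur to silicon in the Lewis adduct of a silylene with a single thiol molecule, the second half of the insertion into the S-H bond, computed in the gas phase.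

One bond is new on the product side: Si3-H9. One bond is gone from it: S9-H9. Both changes concern the same hydrogen, H9, and the atom that receives it is the direct neighbour of the atom that gives it up. Each side holds a single molecule, made of the same atoms. S9 has three bonds as drawn on the left and two on the right, while Si3 has three on the left and four on the right. Both formal charges are gone on the right. The drawing gives S9 a defined configuration on the reactant side, and that mark is absent at S9 on the product side.

Both reaction energies are taken between the reactant and the product, each at its lowest located minimum, the reactant side's energy being taken off the product side's; geometries, harmonic frequencies and energies are all computed at B3LYP-D3(BJ)/def2-SVP in the gas phase; in this class one molecule becomes another. This step's reaction energy: -45.0 kcal/mol in electronic energy, -44.0 kcal/mol with zero-point energy; the correction is +1.0 kcal/mol. Every vibration keeps some energy even at absolute zero, its zero-point energy, and the correction is the change of that energy; as many molecules leave as entered, and what changes is how stiff the vibrations are. Whatever the class, over 17,607 computed steps in which one molecule becomes another, the largest with 26 non-hydrogen atoms, the corrections have their median at 0.0 kcal/mol; -0.9 kcal/mol to +1.9 kcal/mol holds four in five; for any such step of a class not counted here the rule by the count of molecules lets the electronic reaction energy stand as the estimate; margin 1.9 kcal/mol. Narrowed to this class (141 counted steps) the median correction is +0.8 kcal/mol and four in five fall between +0.7 kcal/mol and +1.0 kcal/mol; the step told here stands at the upper end of that range. With the class known, add 0.8 kcal/mol to a further step's electronic reaction energy to get the one with zero-point energy, with a margin of 0.2 kcal/mol, and at least four in five of the counted corrections lie that near the median; it is the correction's spread that the margin measures: how accurate the reaction energy is at this level is another matter. This step by the count of molecules: -45.0 kcal/mol unchanged, against -44.0 kcal/mol from the calculation, a gap of 1.0 kcal/mol, inside the count's margin of 1.9 kcal/mol. Worked with the class's median, -45.0 kcal/mol plus 0.8 kcal/mol comes to -44.2 kcal/mol, which lies 0.2 kcal/mol from the computed -44.0 kcal/mol, inside the class's margin of 0.2 kcal/mol; here the class's rule comes nearer.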